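What can be read off the drawing alone? The reaction is `C=[N:4][CH2:8]C.N[O:7][CH:5]=O>>C[CH2:8][O:7]N.C=[N:4][CH:5]=O`. In `C=[N:4][CH2:8]C` the nitrogen N4 carries a double bond to a methylene group on one side and the saturated carbon C8 on the other, and C8 bears a methyl group. In `N[O:7][CH:5]=O` the oxygen O7 sits between an amino group and the formyl carbon C5, which holds a carbonyl oxygen and one hydrogen. The products are `C[CH2:8][O:7]N` and `C=[N:4][CH:5]=O`.

Which bonds must change? N4-C5 forms and C8-O7 forms. C5-O7 breaks and C8-N4 breaks. The four reacting atoms make a ring of four at the transition state, so the ethyl group and the formyl group exchange their partners within one small ring.

What would one expect from that picture, with no number in hand? The forecaster reasoned that the carbonyl group on C5 could take up electron density from the approaching N4, so that the formyl transfer should be the easier of the two. It reasoned that C8 has no empty orbital at hand for O7, and that the ethyl transfer should be the hard part. The forecaster concluded that C5-O7 should be the more advanced of the two breaking bonds, and it expected both to be stretched to the same distance. The forecaster judged that the four-membered ring would make the barrier high.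

How long are the four bonds at the saddle point? The calculation gives lengths of 1.50 Å for N4-C5 and 2.17 Å for C8-O7 and 1.74 Å for C5-O7 and 2.21 Å for C8-N4 at the transition state. On the bond at the formyl carbon, the forecast of 1.95 Å for C5-O7 came out 0.21 Å too long. On the bond at the ethyl carbon, the forecast of 1.95 Å for C8-N4 came out 0.26 Å too short.

Lengths of different kinds of bond are awkward to set side by side, so what measure tells how far each has come? A word on that measure is needed: the charges are IAO charges and the bond orders are of Wiberg's kind, in the IAO basis, at B3LYP-D3(BJ)/def2-SVP on the data set's geometries. For the two forming bonds, N4-C5 has made 74% of its change in bond order at the transition state, and C8-O7 has made 37% of its change in bond order. For the two breaking bonds, C5-O7 has made 54% of its change in bond order, and C8-N4 has made 67% of its change in bond order. Between the two new bonds the calculation is plain: at the transition state, N4-C5 is further along than C8-O7. At the oxygen O7, which gives up one carbon and takes the other, C5-O7 is further along than C8-O7 at the transition state. On the two breaking bonds against each other: the blind forecast that C5-O7 would be further along than C8-N4 at the transition state has the numbers leaning against it: they put C8-N4 ahead, though not by enough on every measure for a firm call.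

Which side does the saddle point look like? By the calculation, on average the four forming and breaking bonds stand at 58% of their change in bond order at the transition state, and the saddle point is central.

Only now the height, and what has to be fixed beforehand is what kind of energy is meant. The convention is this: unless something else is named, an energy here is an electronic energy at B3LYP-D3/TZVP in the gas phase, and a barrier is counted from the separate reactants, each as the data set optimised it on its own. The energies are the RGD1 data set's own, at B3LYP-D3/TZVP; the set assigned the saddle point to this reaction with a trained classifier and reports no path followed from it at a DFT level; bond orders and charges are ours, at B3LYP-D3(BJ)/def2-SVP on the data set's geometries. For the forward direction the calculation gives a barrier of 69.6 kcal/mol in electronic energy at B3LYP-D3/TZVP in the gas phase (above the separate reactants, each as the data set optimised it on its own). On that height, the blind forecast of 55.0 kcal/mol for the barrier in electronic energy at B3LYP-D3/TZVP in the gas phase (above the separate reactants, each as the data set optimised it on its own) came out 14.6 kcal/mol too low.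

How do the two sides compare? The calculation gives a reaction energy of 11.7 kcal/mol in electronic energy at B3LYP-D3/TZVP in the gas phase (between the molecules of the two sides, each as the data set optimised it on its own). What does the way back cost? The calculation gives a reverse barrier of 58.0 kcal/mol in electronic energy at B3LYP-D3/TZVP in the gas phase (above the separate products, each as the data set optimised it on its own). A second calculation, at the more reliable ωB97M-V/def2-TZVP//B3LYP-D3(BJ)/def2-SVP and with each molecule at its lowest located minimum, gives this step a forward barrier of 78.8 kcal/mol.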